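`Clc1cccc([C@H:2]([CH:8]=[CH2:6])[O:5][C:3]#[N:4])c1`

Six atoms make up the ring in which the bonds change: C2, C8, C6, N4, C3 and O5. In the reactant `[CH2:6]=[CH:8][C@H:2]([O:5][C:3]#[N:4])c1cccc(Cl)c1` they stand as an open chain. C6 is the methylene end of the vinyl group and C8 is its inner carbon. C2 is the stereocentre that carries the vinyl group, a chlorinated benzene ring and the oxygen O5. On O5 sits the cyano group, with its carbon C3 and its nitrogen N4. Closing the chain on itself means joining N4 to C6.

Which bonds have to change for that? The whole step reads `Clc1cccc([C@H:2]([CH:8]=[CH2:6])[O:5][C:3]#[N:4])c1>>Clc1cccc(/[CH:2]=[CH:8]/[CH2:6][N:4]=[C:3]=[O:5])c1`. One bond forms, N4-C6, and one breaks, O5-C2. The remaining four bonds of the ring shift with them: C3-O5 rises to a double bond, C2-C8 rises to a double bond, C8-C6 drops to a single bond, and the triple bond N4-C3 becomes a double bond. All of this happens in the same step, and the stereocentre at C2 is gone at the end. As a measure of such changes, the bond orders are of Wiberg's kind, in the IAO basis, at B3LYP-D3(BJ)/def2-SVP.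

Where, then, do two paths part? The list of bonds is the same for both. What separates them is the new double bond C2-C8. The chlorinated ring on C2 and the methylene group C6 on C8 can lie on opposite sides of it, which gives the E-alkene `O=C=NC/C=C/c1cccc(Cl)c1`. They can also lie on one side of it, which gives the Z-alkene `O=C=NC/C=C\c1cccc(Cl)c1`. Each path has its own transition state, and in each the reacting atoms form that ring of six.

Three questions stand open. How high is the barrier on each path? How far have N4-C6 and O5-C2 come at each transition state? And what energy does each alkene end at?

The energies need a convention. Here, unless something else is named, an energy here is an electronic energy at ωB97M-V/def2-TZVP on geometries from B3LYP-D3(BJ)/def2-SVP in the gas phase, and a barrier is counted from the reactant at its lowest located minimum.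

How high do the two transition states stand over the common reactant? In the calculation, from the Z-alkene path to the E-alkene path the barrier in electronic energy above the reactant at its lowest located minimum at ωB97M-V/def2-TZVP//B3LYP-D3(BJ)/def2-SVP in the gas phase goes down by 3.2 kcal/mol, from 18.4 kcal/mol to 15.2 kcal/mol. With both barriers in view, the E-alkene path is favoured over the Z-alkene path, of the paths computed.

How do the two transition states stand on their paths? Both can be placed along the way from reactant to product, and the transition state is early in both paths.

Inside the ring, one bond is being made while another is being given up. Which of the two has come further on the E-alkene path? Here, O5-C2 is further along than N4-C6 at the E-alkene transition state. And on the Z-alkene path? The optimised structure gives the answer: at the Z-alkene transition state, N4-C6 is less advanced than O5-C2.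

How much of its change has each bond made, path against path, and how even is the progress of the pair? Set side by side, the two paths are about the same in the mean share of their change in bond order that the two forming and breaking bonds have made, the share of its change in bond order that N4-C6 has made, the share of its change in bond order that O5-C2 has made and the synchronicity, all at the transition state.

The third question concerns the two alkenes themselves, `O=C=NC/C=C/c1cccc(Cl)c1` and `O=C=NC/C=C\c1cccc(Cl)c1`, each taken as a relaxed molecule. As computed, the reaction energy in electronic energy between the separate, relaxed molecules of the two sides at ωB97M-V/def2-TZVP//B3LYP-D3(BJ)/def2-SVP in the gas phase on the E-alkene path, -28.9 kcal/mol, is lower than that on the Z-alkene path, -27.1 kcal/mol.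

How far does the gap between the barriers hang on the method? The optimised structures carry energies of their own, and with those, the barrier in electronic energy above the reactant at its lowest located minimum at B3LYP-D3(BJ)/def2-SVP in the gas phase on the Z-alkene path, 12.3 kcal/mol, is higher than that on the E-alkene path, 9.7 kcal/mol.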